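The groups on and next to the reacting atoms can be read off the reaction as drawn: `COC(=O)[C@@:3]12C[C@@H](c3cccs3)[C@@H:6]([CH:5]=[CH:1]1)[O:8][C:9]2=O>>COC(=O)[C:3]1=[CH:1][CH:5]=[CH:6][C@H](c2cccs2)C1.O=[C:9]=[O:8]`. As drawn, from left to right, this step is a retro-Diels-Alder loss of carbon dioxide from the bicyclic adduct of a 2-pyrone and an alkene. C3 is a quaternary bridgehead carbon: it carries the methyl ester group and is bonded to C1, to the lactone carbonyl carbon C9 and to a ring methylene group. C6, the other bridgehead, carries one hydrogen and is bonded to C5, to the lactone oxygen O8 and to a methine carbon that bears a thiophene ring, attached through a ring carbon adjacent to sulfur. That methine carbon is bonded in turn to the methylene group on C3. Three two-atom bridges therefore link C3 and C6: the alkene pair C1 and C5, each with one hydrogen; the lactone pair C9 and O8, with C9 also bearing its carbonyl oxygen; and the saturated pair of methylene and methine carbons. In this step the lactone bridge is lost: C3-C9 breaks and C6-O8 breaks. O8-C9 rises to a double bond in `O=C=O`. In the carbocycle, C3-C1 rises to a double bond, C5-C6 rises to a double bond, and C1-C5 drops to a single bond. The product `COC(=O)[C:3]1=[CH:1][CH:5]=[CH:6][C@H](c2cccs2)C1` is a six-membered ring with a conjugated diene running from C3 through C1 and C5 to C6, and the ester group now stands on the doubly bonded C3. On geometries from B3LYP-D3(BJ)/def2-SVP throughout: electronic energies in the gas phase, with barriers from the reactant at its lowest located minimum. +6.9 kcal/mol: by so much this step's barrier moves from B3LYP-D3(BJ)/def2-SVP, 29.1 kcal/mol, to ωB97M-V/def2-TZVP, 36.0 kcal/mol. Over 244 steps of the class, computed alike, that change has a median of +6.9 kcal/mol; its middle eight tenths run from +6.3 kcal/mol to +7.3 kcal/mol: this step lies inside that span. The barrier at ωB97M-V/def2-TZVP of a next step computed alike is estimated by its barrier at B3LYP-D3(BJ)/def2-SVP with the class's median added, give or take 0.6 kcal/mol: eight of ten or more of the counted steps lay inside. Left as it stands, this step's 29.1 kcal/mol at B3LYP-D3(BJ)/def2-SVP lies 6.9 kcal/mol from its barrier at ωB97M-V/def2-TZVP; once the median is added the distance is 0.0 kcal/mol (the sum: 36.0 kcal/mol): within the allowance. The 244 steps counted include this step.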